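The forecaster had the structures, the bonds that change, the level, the medium and the question in front of it. It had no number from the calculation: no energy, no length, no bond order. It worked blind from the drawing.

Here is the step as drawn: `CCS[B:9](SCC)[C@H:8]1[CH:6]=[CH:1][CH:3]=[CH:7]1>>CCS[B:9](SCC)[C@@H:6]1[CH:8]=[CH:7][CH:3]=[CH:1]1`. As drawn, from left to right, this step is a [1,5]-sigmatropic shift of a boryl group around a cyclopentadiene ring. The molecules on the two sides of this step are the same, though atoms have changed places: the step is degenerate.

Reading the left side: B9 carries two ethylthio groups and sits on C8, the one saturated carbon of a five-membered ring. From C8 the ring runs through C6, C1, C3 and C7 and back to C8, and each ring carbon keeps one hydrogen. The double bonds stand at C6-C1 and C3-C7. On the right, B9 sits on C6, which is now the saturated carbon, and the double bonds stand at C8-C7 and C1-C3. So B9-C8 breaks and B9-C6 forms. C6 and C8 are direct neighbours in the ring, joined by a single bond on both sides as drawn. C6-C1 and C3-C7 drop to single bonds, while C8-C7 and C1-C3 rise to double bonds. C3 sits opposite the C6-C8 edge, and its two ring bonds trade character as drawn. Both sulfur atoms stay on boron.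

What can be said from this alone? The forecaster reasoned that the empty p orbital on boron would take up density from C6. It thought that the electron pair of B9-C8 would spread into the ring as that bond stretched. It reasoned that the ring should carry partial positive character well (a mistake for a cyclopentadienyl ring as a whole, which favours negative charge, its cation being antiaromatic), and that a shift over a short ring edge should be easy. The forecaster argued that the sulfur lone pairs would donate into that same boron orbital. It expected a weaker acceptor and a barrier raised by that donation. The forecaster inferred one figure for the free-energy barrier from these considerations.

For the geometry, the forecaster expected both boron-carbon distances to stretch beyond a normal single bond. It reasoned that a path with the same compound at both ends should have a central transition state. It expected boron to be bound equally to C6 and C8 there, and it guessed one common distance for the two bonds.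

That leaves three questions for the calculation. How high is the climb, how long are the two boron-carbon bonds at the saddle point, and where on the path does that point sit?

Energy comes first. Barriers are counted from the minimum at the reactant end of the path; unless something else is named they are given in free energy (harmonic, 1 atm), in the gas phase, at M06-2X/def2-TZVP//B3LYP-D3(BJ)/def2-SVP. The shift comes out with a barrier of 14.6 kcal/mol in free energy (harmonic, 1 atm) above the minimum at the reactant end of the path at M06-2X/def2-TZVP//B3LYP-D3(BJ)/def2-SVP in the gas phase. The blind forecast of 20.0 kcal/mol for the barrier in free energy (harmonic, 1 atm) above the minimum at the reactant end of the path at M06-2X/def2-TZVP//B3LYP-D3(BJ)/def2-SVP in the gas phase was 5.4 kcal/mol too high. The energy balance of the step stands at a 0.6 kcal/mol reaction energy in free energy (harmonic, 1 atm) between the minima at the two ends of the path at M06-2X/def2-TZVP//B3LYP-D3(BJ)/def2-SVP in the gas phase.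

Now the geometry, one bond at a time, beginning with the carbon that gives boron up. The optimised structures have B9-C8 at 1.60 Å at the reactant end of the path and B9-C8 at 1.80 Å at the transition state. The forecast of 1.93 Å for B9-C8 was 0.13 Å too long, which counts as a hit. Next comes the carbon that takes boron on. Here the computed path has B9-C6 at 1.60 Å at the product end of the path and B9-C6 at 1.79 Å at the transition state. The forecast of 1.93 Å for B9-C6 was 0.14 Å too long, which counts as a hit. B9-C6 at the transition state, 1.79 Å, and B9-C8, 1.80 Å, are about the same.

What about the bonding itself? Bond orders are Wiberg bond orders in the IAO basis and charges are IAO charges, at B3LYP-D3(BJ)/def2-SVP. The two boron-carbon contacts carry a bond order of 0.55 for B9-C6 at the transition state and a bond order of 0.55 for B9-C8. The two ring bonds drawn single on the left and double on the right carry a bond order of 1.29 for C8-C7 and a bond order of 1.45 for C1-C3. The two drawn double on the left carry a bond order of 1.28 for C6-C1 and a bond order of 1.45 for C3-C7.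

How far along is the shift at the saddle point? B9-C6 stands at 58% of its change in bond order, and B9-C8 stands at 43% of its change in bond order. On average the two forming and breaking bonds stand at 50% of their change in bond order. Along the path the bonds change in one stage. The blind forecast that the transition state would be central holds: the saddle point is central.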